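A: Take this step: `n1c2n(cccc2)c(N([C:1](=[O:6])[O:8][C:2](C)(C)[CH3:3])c2c(cccc2C)C)c1-c1ccc(cc1O)O>>[C:1](=[O:8])([OH:6])N(c1c(cccc1C)C)c1n2c(nc1-c1ccc(O)cc1O)cccc2.[CH2:3]=[C:2](C)C`. The forecaster's first thought was that the tertiary carbon C2 should stabilise positive charge well.

B: What do you call the step?

A: The reaction is a loss of isobutene from a tert-butyl carbamate.

B: What look did the forecaster give the transition state?

A: The forecaster expected a strongly polarised transition state resembling a tert-butyl cation paired with a carbamate anion. It reasoned that heterolysis of O8-C2 should run well ahead of proton transfer.

B: What did that mean for the two breaking bonds?

A: The forecaster expected O8-C2 to be stretched far beyond its normal length. It also expected H3 to be only partly transferred at the saddle point, since the basic carbonyl oxygen O6 would need to take it fully only on the product side.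

B: And the nitrogen on C1?

A: The forecaster thought that nitrogen should donate into the carbonyl and make O6 more basic. It judged that the two aryl-type groups on the nitrogen would dilute this help.

B: How did it reach a height for the barrier?

A: The forecaster reasoned that this elimination would need high temperatures in the gas phase. It argued that the electronic energy should sit above the enthalpic barrier, with the zero-point loss from the breaking carbon-hydrogen bond left out.

B: Now the calculation. What stands behind its numbers?

A: The source of both energies and geometries is a neural network potential named OrbMol v2. The potential was fitted to ωB97M-V/def2-TZVPD. A small network taught on like steps at the potential's target DFT level adjusted the electronic energies and left the geometries unchanged. Barriers count from the minimum at the start of the path, as gas-phase electronic energy.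

B: How high is the step?

A: The computation returns a 40.3 kcal/mol barrier. The blind guess of 40.0 kcal/mol for the barrier was 0.3 kcal/mol too low. The barrier is that of one starting conformer.

B: And the energy of the products?

A: Here the step comes with a reaction energy of 10.1 kcal/mol, between the minima at either end, the products lying together as one complex.

B: What about the bonds at the transition state?

A: One definition comes first: Wiberg bond orders were computed with GFN2-xTB. Around C1 the computed structure has C1-O6 with a bond order of 1.37 at the transition state and C1-O8 with a bond order of 1.45. In the part that becomes isobutene stands C2-C3 with a bond order of 1.36.

B: What of the new bond to H3?

A: The optimised structures give O6-H3 at 1.42 Å in the transition state and an O6-H3 distance of 0.98 Å in the path's last minimum. The bond order there is that of O6-H3 with a bond order of 0.26 at the saddle point.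

B: How far has O8-C2 stretched?

A: The geometries show O8-C2 of length 1.47 Å at the path's reactant end and then an O8-C2 distance of 2.22 Å at the saddle. The forecast of 2.35 Å for O8-C2 proved 0.13 Å too long. Its bond order appears as O8-C2 with a bond order of 0.19.

B: And the bond that H3 leaves?

A: Its bond order appears as C3-H3 with a bond order of 0.56. The geometries give C3-H3 measuring 1.09 Å at the path's reactant end and then a C3-H3 distance of 1.24 Å at the saddle point. The forecast of 1.27 Å for C3-H3 ended up 0.03 Å too long. Zero-point energy is left out of the electronic energies, while a hydrogen moves in this step.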